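The drawing places a trimethylsilylmethyl group on one alkyne carbon and a hydrogen on the other: `[N-:6]=[N+:8]=[O:5].C[Si](C)(C)C[C:1]#[CH:7]>>C[Si](C)(C)C[c:1]1[o:5][n:8][n:6][cH:7]1`. As drawn, from left to right, this step is a 1,3-dipolar cycloaddition of nitrous oxide to an alkyne. Nitrous oxide, `[N-:6]=[N+:8]=[O:5]`, is a chain of three atoms, O5, N8 and N6, with the formal positive charge on the central N8 and the formal negative charge on the end atom N6. The alkyne, `C[Si](C)(C)C[C:1]#[CH:7]`, has its triple bond between C1 and C7. C1 carries a methylene carbon, and that carbon is joined to the silicon of the trimethylsilyl group; C7 carries hydrogen. Two bonds form in this step: O5-C1 joins the oxygen end of the chain to the substituted alkyne carbon, and N6-C7 joins the nitrogen end to the carbon with the hydrogen. O5-N8 drops to a single bond, and C1-C7 drops to a double bond. The product, `C[Si](C)(C)C[c:1]1[o:5][n:8][n:6][cH:7]1`, is a neutral ring of five atoms, in which C1 now bears O5 and the methylene carbon, and C7 bears N6 and its hydrogen. Gas phase, electronic energies, barriers from the separated molecules; the geometries come from B3LYP-D3(BJ)/def2-SVP. At B3LYP/def2-SVP this step's barrier is 26.5 kcal/mol, at B3LYP-D3(BJ)/def2-SVP 21.8 kcal/mol: a move by -4.7 kcal/mol. Computed alike, 119 steps of its class show a median move of -4.4 kcal/mol; eight of ten moves range from -5.2 kcal/mol to -3.9 kcal/mol: this step lies inside that span. What carries over to a next step computed alike is the barrier at B3LYP/def2-SVP plus the class's median, with an allowance of 0.8 kcal/mol, as an estimate of the barrier at B3LYP-D3(BJ)/def2-SVP: in eight of ten cases or more a counted step stayed within the allowance. Left as they are, this step's two barriers are 4.7 kcal/mol apart; adding the median gives 22.1 kcal/mol and leaves 0.3 kcal/mol: within the allowance. This step is itself among the 119 steps counted.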